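Question: which bonds change in the step below, and what sits at its reacting atoms?

Answer: the groups at the reacting atoms can be read from the reaction as drawn, `O=C1CC[N+:4](=[CH2:2])[N-:5]1.O=C[CH:7]=[CH2:3]>>O=C[C@@H:7]1[CH2:2][N:4]2CCC(=O)[N:5]2[CH2:3]1`. As drawn, from left to right, this step is a 1,3-dipolar cycloaddition of an azomethine imine to an alkene.

The azomethine imine `[CH2:2]=[N+:4]1CCC(=O)[N-:5]1` is a ring of five atoms: N4, two methylene carbons, a carbonyl carbon and N5. N4 carries the positive formal charge and a double bond to the methylene carbon C2, which stands outside the ring. N5 carries the negative formal charge and is bonded to N4 and to the carbonyl carbon. The alkene `[CH2:3]=[CH:7]C=O` is acrolein: C7 bears the formyl group and one hydrogen, and C3 is the terminal methylene carbon of the double bond C7-C3. The right side holds one molecule, `O=C[C@@H:7]1[CH2:2][N:4]2CCC(=O)[N:5]2[CH2:3]1`, which carries no formal charges and has two rings of five atoms that share N4 and N5. Two bonds form: C2-C7 and N5-C3. C2-N4 drops to a single bond, and C7-C3 drops to a single bond. The new ring consists of C2, N4, N5, C3 and C7, and C7 is a stereocentre in the product as drawn.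

Electronic energies in the gas phase are used throughout; the geometries come from B3LYP-D3(BJ)/def2-SVP and stay the same at both levels; each reaction energy is taken between the separate, relaxed molecules of the two sides. At B3LYP/def2-SVP this step's reaction energy is -31.9 kcal/mol; at B3LYP-D3(BJ)/def2-SVP it is -40.2 kcal/mol; the shift is -8.3 kcal/mol. Over 494 counted steps of this class, the shift has a median of -8.6 kcal/mol, eight of ten from -10.2 kcal/mol to -7.3 kcal/mol; among those counted, this step lies inside that span. Given a further step of the class, the reaction energy at B3LYP-D3(BJ)/def2-SVP is estimated as the one at B3LYP/def2-SVP less 8.6 kcal/mol; 1.6 kcal/mol is the margin, that span's farthest reach from its median; it is the shift's spread that the margin measures: how near either level comes to the true value is another matter. This step by the rule: -31.9 kcal/mol less 8.6 kcal/mol comes to -40.5 kcal/mol; the calculation at B3LYP-D3(BJ)/def2-SVP has -40.2 kcal/mol; the two values lie 0.3 kcal/mol apart, inside the margin; if the 8.6 kcal/mol is left out, the gap comes to 8.3 kcal/mol.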